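Take the structures as drawn, and look at what sits on each reacting atom: `[CH:8]#[N+:7][CH2-:5].Fc1cccc([C:4]#[CH:1])c1>>Fc1cccc([C:4]2=[CH:1][CH2:5][N:7]=[CH:8]2)c1`. As drawn, from left to right, this step is a 1,3-dipolar cycloaddition of a nitrile ylide to an alkyne. What does the ylide carry on its reacting carbons? You find one hydrogen on C8 and two on C5, with N7 between them; N7 bears the formal positive charge and C5 the formal negative one. And the alkyne? C1 is its terminal carbon, with one hydrogen, while C4 bears a phenyl ring with a fluorine meta to the point of attachment. Now turn to the product side. What do you find there? One molecule with no formal charges, built on a five-membered ring of C4, C1, C5, N7 and C8. Which bonds are new? C8-C4 forms between the one-hydrogen end of the ylide and the aryl-bearing alkyne carbon, and C5-C1 forms between the methylene end and the terminal alkyne carbon. Which bonds are gone? None breaks as drawn. C4-C1, a triple bond in the alkyne, is a double bond in the ring, and the ylide's carbon-nitrogen triple bond is a double bond there too. You will see these two double bonds on either side of C8-C4, and C5, with its two hydrogens, between C1 and N7. The energies are electronic, in the gas phase; a reaction energy is the difference between the separate, relaxed molecules of the two sides; one set of geometries, optimised at B3LYP-D3(BJ)/def2-SVP, serves both levels. This step's reaction energy reads -92.2 kcal/mol at B3LYP-D3(BJ)/def2-SVP and -95.2 kcal/mol at ωB97M-V/def2-TZVP: the reaction energy shifts by -3.0 kcal/mol. Among the 296 steps counted for this class, shifts run from -4.5 kcal/mol to -2.2 kcal/mol in eight cases of ten, with a median of -2.9 kcal/mol; this step is among those counted and lies inside that span. On a further step of the class, the estimate of the reaction energy at ωB97M-V/def2-TZVP is the value at B3LYP-D3(BJ)/def2-SVP less 2.9 kcal/mol, usually to within 1.6 kcal/mol (how far that span reaches from its median); such a margin covers the move from one level to the other and says nothing of the error left at the second. Applied to this step, the rule turns -92.2 kcal/mol into -95.1 kcal/mol (less 2.9 kcal/mol), where ωB97M-V/def2-TZVP gives -95.2 kcal/mol; the two values lie 0.1 kcal/mol apart, inside the margin.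

How often such an estimate holds was counted on some computed cases of the class; for further cases it may hold less often.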